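What sits on the reacting atoms? In `O=[N+]([O-])[C:9]#[C:7]C(F)(F)F` the triple bond C9-C7 carries a nitro group on C9 and a trifluoromethyl group on C7. In `C[C:1]([CH:4]=[CH2:3])=[CH2:6]` a methyl group stands on C1, next to the methylene end C6, and C4 bears only a hydrogen. C3 and C6 are the two methylene ends of the chain C3, C4, C1, C6. The whole step is drawn as `C[C:1]([CH:4]=[CH2:3])=[CH2:6].O=[N+]([O-])[C:9]#[C:7]C(F)(F)F>>C[C:1]1=[CH:4][CH2:3][C:9]([N+](=O)[O-])=[C:7](C(F)(F)F)[CH2:6]1`.

What kind of step is this, and which bonds change?

The step drawn here, read from left to right, is a Diels-Alder reaction with an alkyne as the dienophile. Two bonds form, C3-C9 and C6-C7. The six atoms C1, C4, C3, C9, C7 and C6 make up the ring of the product. As drawn, C3-C4 and C1-C6 each drop to a single bond, C4-C1 rises to a double bond, and the triple bond C9-C7 becomes a double bond.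

What should the structures alone lead one to anticipate?

The forecaster reasoned that the nitro group and the trifluoromethyl group would leave the alkyne extremely poor in electrons. It reasoned that the methyl group on C1 would slightly enrich the diene, and it expected a barrier well below that of an unactivated alkyne. The forecaster reasoned that two pi bonds would be traded for two sigma bonds. It expected a strongly exothermic step, since the alkyne pi bond should be high in energy.

How high is the barrier?

What follows is electronic energy at ωB97M-V/def2-TZVP on geometries from B3LYP-D3(BJ)/def2-SVP in the gas phase, with each barrier counted from the separated molecules, wherever nothing else is named. The calculation gives a barrier of 8.0 kcal/mol above the separated molecules, in electronic energy at ωB97M-V/def2-TZVP//B3LYP-D3(BJ)/def2-SVP in the gas phase. The blind forecast of 14.0 kcal/mol for the barrier in electronic energy above the separated molecules at ωB97M-V/def2-TZVP//B3LYP-D3(BJ)/def2-SVP in the gas phase turned out 6.0 kcal/mol too high.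

How does that number move with the method?

With the saddle point and the minima on both sides kept as optimised at B3LYP-D3(BJ)/def2-SVP, the barrier in electronic energy above the separated molecules in the gas phase comes to 2.2 kcal/mol at B3LYP-D3(BJ)/def2-SVP, 4.8 kcal/mol at B3LYP-D3(BJ)/def2-TZVP, 4.9 kcal/mol at M06-2X/6-31G(d) and 8.0 kcal/mol at ωB97M-V/def2-TZVP. Measured from the first of these values, from B3LYP-D3(BJ)/def2-SVP to B3LYP-D3(BJ)/def2-TZVP//B3LYP-D3(BJ)/def2-SVP the barrier, counted from the separated molecules, rises by 2.6 kcal/mol; both barriers are in electronic energy in the gas phase. Likewise, from B3LYP-D3(BJ)/def2-SVP to M06-2X/6-31G(d)//B3LYP-D3(BJ)/def2-SVP the barrier, counted from the separated molecules, rises by 2.7 kcal/mol; both barriers are in electronic energy in the gas phase.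

What does a surrounding medium do to the saddle point? Two media enter here, each in two continuum models.

For the first medium, at B3LYP-D3(BJ)/def2-SVP, in electronic energy, a conductor-like polarizable continuum model of acetonitrile in place of the gas phase lowers the barrier, counted from the separated molecules, by 1.5 kcal/mol. In its second model, at B3LYP-D3(BJ)/def2-SVP, in electronic energy, the SMD (solvation model based on density) continuum model of acetonitrile in place of the gas phase lowers the barrier, counted from the separated molecules, by 2.2 kcal/mol. For the other medium, at B3LYP-D3(BJ)/def2-SVP, in electronic energy, a conductor-like polarizable continuum model of toluene in place of the gas phase moves the barrier, counted from the separated molecules, by 0.8 kcal/mol: the two values count as about the same. In the second model of that medium, at B3LYP-D3(BJ)/def2-SVP, in electronic energy, the SMD (solvation model based on density) continuum model of toluene in place of the gas phase moves the barrier, counted from the separated molecules, by 1.0 kcal/mol: the two values count as about the same.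

Where does the step lead?

The step has a reaction energy of -82.4 kcal/mol between the minima at the two ends of the path, in electronic energy at B3LYP-D3(BJ)/def2-SVP in the gas phase. It also has a reaction energy of -83.5 kcal/mol between the minima at the two ends of the path, in electronic energy at ωB97M-V/def2-TZVP//B3LYP-D3(BJ)/def2-SVP in the gas phase. The two sides show a reaction energy of -87.3 kcal/mol between the separate, relaxed molecules of the two sides, in electronic energy at ωB97M-V/def2-TZVP//B3LYP-D3(BJ)/def2-SVP in the gas phase. The blind forecast of -55.0 kcal/mol for the reaction energy in electronic energy between the separate, relaxed molecules of the two sides at ωB97M-V/def2-TZVP//B3LYP-D3(BJ)/def2-SVP in the gas phase turned out 32.3 kcal/mol too high.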